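Two bonds have to be made in `CC(C)(C)[CH:5]=[N+:2]=[N-:9].COC(=O)C[C:8]#[CH:7]>>COC(=O)C[C:8]1=[CH:7][C@H:5](C(C)(C)C)[N:2]=[N:9]1`: C5-C7 and N9-C8 are the new bonds of the drawing. C5-N2 drops to a single bond. C7-C8, a triple bond on the left, stands as a double bond on the right. The product holds a five-membered ring of C5, N2, N9, C8 and C7, with the tert-butyl group on C5 and the methylene carrying the ester group on C8.

As drawn, from left to right, this step is a 1,3-dipolar cycloaddition of a diazo compound to an alkyne.

How high is the pass between these two ends, and which number deserves the name of barrier? The saddle point is one structure, yet its height can be quoted in several kinds of energy.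

A convention has to come in here: the level is ωB97M-V/def2-TZVP//B3LYP-D3(BJ)/def2-SVP in the gas phase, the energies are given in electronic energy and a barrier is counted from the separated molecules, unless something else is named. On that footing, the two molecules meet a barrier that comes to 11.9 kcal/mol in electronic energy above the separated molecules at ωB97M-V/def2-TZVP//B3LYP-D3(BJ)/def2-SVP in the gas phase.

What does zero-point energy do to that figure? The step now has a barrier that comes to 13.1 kcal/mol in electronic energy with zero-point energy above the separated molecules at ωB97M-V/def2-TZVP//B3LYP-D3(BJ)/def2-SVP in the gas phase. At B3LYP-D3(BJ)/def2-SVP in the gas phase, electronic energy with zero-point energy in place of electronic energy raises the barrier, counted from the separated molecules, by 1.2 kcal/mol.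

Does heat at a finite temperature change the picture? The enthalpy of activation is the heat taken up at constant pressure in bringing the separated molecules to the saddle point. For this step the calculation finds a barrier that comes to 12.5 kcal/mol in enthalpy above the separated molecules at ωB97M-V/def2-TZVP//B3LYP-D3(BJ)/def2-SVP in the gas phase. At B3LYP-D3(BJ)/def2-SVP in the gas phase, enthalpy in place of electronic energy moves the barrier, counted from the separated molecules, by 0.6 kcal/mol: the two values count as about the same.

Free energy comes next, with every vibration treated as harmonic. The step then has a barrier that comes to 26.5 kcal/mol in free energy (harmonic, 1 atm) above the separated molecules at ωB97M-V/def2-TZVP//B3LYP-D3(BJ)/def2-SVP in the gas phase. At B3LYP-D3(BJ)/def2-SVP in the gas phase, free energy (harmonic, 1 atm) in place of electronic energy raises the barrier, counted from the separated molecules, by 14.6 kcal/mol.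

How far does the treatment of the low modes matter? Their handling after Grimme brings a barrier that comes to 27.1 kcal/mol in free energy (low modes after Grimme, 1 atm) above the separated molecules at ωB97M-V/def2-TZVP//B3LYP-D3(BJ)/def2-SVP in the gas phase. At B3LYP-D3(BJ)/def2-SVP in the gas phase, free energy (low modes after Grimme, 1 atm) in place of electronic energy raises the barrier, counted from the separated molecules, by 15.2 kcal/mol.

The standard state is the remaining choice. With harmonic modes, the calculation arrives at a barrier that comes to 24.6 kcal/mol in free energy (harmonic, 1 M) above the separated molecules at ωB97M-V/def2-TZVP//B3LYP-D3(BJ)/def2-SVP in the gas phase. At B3LYP-D3(BJ)/def2-SVP in the gas phase, free energy (harmonic, 1 M) in place of electronic energy raises the barrier, counted from the separated molecules, by 12.7 kcal/mol. With the low modes after Grimme, the same saddle point stands at a barrier that comes to 25.2 kcal/mol in free energy (low modes after Grimme, 1 M) above the separated molecules at ωB97M-V/def2-TZVP//B3LYP-D3(BJ)/def2-SVP in the gas phase. At B3LYP-D3(BJ)/def2-SVP in the gas phase, free energy (low modes after Grimme, 1 M) in place of electronic energy raises the barrier, counted from the separated molecules, by 13.3 kcal/mol.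

Where does the step lead, once the ring is closed?

The path ends with a reaction energy of -50.3 kcal/mol in electronic energy between the minima at the two ends of the path at B3LYP-D3(BJ)/def2-SVP in the gas phase.

The step carries a reaction energy of -54.8 kcal/mol in electronic energy between the minima at the two ends of the path at ωB97M-V/def2-TZVP//B3LYP-D3(BJ)/def2-SVP in the gas phase.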